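`CC[CH2:5][NH:3][CH2:4][CH2:6]O`

Notes to self. The ring of atoms in which the bonds change, five of them at the saddle point, is H5, C5, N3, C4 and C6 of this reaction: `CC[CH2:5][NH:3][CH2:4][CH2:6]O>>CC/[CH:5]=[NH+:3]\[CH2-:4].O[CH3:6]`. This step is classed by the bonds that change in it: a carbon-hydrogen bond forms, a carbon-carbon bond breaks, a carbon-hydrogen bond breaks and a carbon-nitrogen single bond becomes a double bond; the other members are steps that start from one molecule, taken from two public data sets and computed anew, that share this pattern. Of a structure only the changing bonds, and which of them have an atom in common, decide on membership; 10 non-hydrogen atoms is the largest member's size.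

The reactant, `CC[CH2:5][NH:3][CH2:4][CH2:6]O`, is an open-chain secondary amine: N3 bears one hydrogen and two carbon chains. One chain is a propyl group, joined to N3 through C5. C5 bears H5, a second hydrogen and an ethyl group. The other chain runs from N3 through the methylene carbon C4 to the methylene carbon C6, and C6 carries a hydroxyl group. On the hydrogen's side, C5-H5 breaks and the new bond C6-H5 forms. C6-C4 breaks in the same step, and that cut gives two molecules. C5-N3 rises to a double bond. One product, `[CH2-:4]/[NH+:3]=[CH:5]\CC`, is new in that double bond, in a positive charge on N3 and in a negative charge on C4, a terminal carbon with two hydrogens. The other product, `[CH3:6]O`, is methanol, with the former H5 now on C6.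

In this class one molecule passes through the saddle point; its barriers here are measured from the minimum at the reactant end of the path, at B3LYP-D3(BJ)/def2-SVP, gas phase, on that level's own geometries and harmonic frequencies. A barrier with zero-point energy is the electronic barrier plus the change in the energy that vibrations retain at absolute zero. This step's barrier: 80.1 kcal/mol in electronic energy, 74.9 kcal/mol with zero-point energy; the correction is -5.2 kcal/mol. 69 steps counted for the class: a median correction of -5.8 kcal/mol, four in five between -6.5 kcal/mol and -4.4 kcal/mol; this step's correction lies inside that range. Taking 5.8 kcal/mol off the electronic barrier of each of these steps gave the one with zero-point energy to within 1.4 kcal/mol in at least four cases in five: the margin to keep. The rule's answer for this step is 74.3 kcal/mol, the calculated barrier 74.9 kcal/mol; they part by 0.6 kcal/mol: inside the margin. B3LYP-D3(BJ)/def2-SVP puts this step's electronic barrier too low: on the same geometries ωB97M-V/def2-TZVP gives 87.4 kcal/mol.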